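`C/[N:2]=[N+:7](\C)[N-:6]C(=O)C(F)(F)F.C[C:3]([N+](=O)[O-])=[CH2:8]>>C[N:2]1[N:7](C)[N:6](C(=O)C(F)(F)F)[CH2:8][C@@:3]1(C)[N+](=O)[O-]`

`CC(=O)[N-:6]/[N+:7](C)=[N:2]/C.C[C:3]([N+](=O)[O-])=[CH2:8]>>CC(=O)[N:6]1[N:7](C)[N:2](C)[C@@:3](C)([N+](=O)[O-])[CH2:8]1`

The two reactions shown share their class: either one, taken from left to right as drawn, is a 1,3-dipolar cycloaddition of an azimine to an alkene.

Both reactions use one and the same alkene, with C3 carrying a methyl and a nitro group and C8 as the methylene end. Both also use an azimine built on a chain of three nitrogens, N2, N7 and N6, with a methyl on N2 and a methyl on N7. On the left-hand side of each stand two molecules, the azimine and the alkene. The azimine is drawn with a double bond N2-N7, a formal plus on N7 and a formal minus on N6. On the right-hand side of each stands one molecule, a five-membered ring of three nitrogens and two carbons. The new bonds are N2-C3 and N6-C8, which tie N2 to the nitro-bearing carbon and N6 to the methylene carbon. What is gone are the double bonds N2-N7 and C3-C8: each drops to a single bond. The formal charges on N7 and N6 are gone as well.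

The one group that changes between the two is the acyl group on N6: a trifluoroacetyl group in the trifluoroacetyl member, an acetyl group in the acetyl member. On the left-hand side it sits directly on N6, an atom whose bonds change, at the azimine end with the formal minus. On the right-hand side it sits directly on N6 again, now a ring nitrogen bonded to C8. Its carbonyl carbon is the atom bonded to N6. The three fluorines of the trifluoroacetyl member stand on the carbon beyond the carbonyl carbon, and the acetyl member has three hydrogens on that carbon.

Either member's reaction energy is a difference between the separate, relaxed molecules of the two sides: right-hand side less left-hand side; the four numbers rest on the structures optimised in the gas phase; neither the kind of energy nor the level changes: each number is an electronic reaction energy at B3LYP-D3(BJ)/def2-SVP; reaction energies are ranked with their signs, the more negative being the lower, and not ranked at 1.0 kcal/mol or less apart.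

In the gas phase the reaction energy of the trifluoroacetyl member is -43.0 kcal/mol and that of the acetyl member -48.9 kcal/mol; the difference comes to 5.9 kcal/mol, and the lower value belongs to the acetyl member.

Taken in a conductor-like polarizable continuum model of toluene, the reaction energy is -39.4 kcal/mol in the trifluoroacetyl member's case and -45.1 kcal/mol in the acetyl member's, so that the acetyl member lies 5.7 kcal/mol lower.

Run the acetyl member's reaction forwards and the trifluoroacetyl member's backwards, on paper: the energy of that exchange is the acetyl member's reaction energy less the trifluoroacetyl member's.

The trifluoroacetyl member's reaction energy shifts by +3.6 kcal/mol between the gas phase and the conductor-like model of toluene; the acetyl member's shifts by +3.8 kcal/mol: the difference goes from -5.9 kcal/mol to -5.7 kcal/mol, a change of 0.2 kcal/mol.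

The count for this class covers 289 pairs built from 214 reactions: this change of medium shifts a reaction energy by 3.3 kcal/mol and the difference within a pair by 0.5 kcal/mol, median sizes; in eight pairs out of ten the difference changes by at most 0.9 kcal/mol; for the 224 pairs that can be ranked in the gas phase, the ranking in the conductor-like model of toluene is the same in 207, reversed in none and too close to call in 17; this pair was itself counted.

For a pair of the class that was not counted, no correction is applied: the difference in the gas phase is taken over in the conductor-like model of toluene, and eight times out of ten that misses by 0.9 kcal/mol or less; in 207 of the 224 ranked pairs the lower member stays the same; for a single reaction energy the median shift is 3.3 kcal/mol, two times the difference's 0.5 kcal/mol or more; agreement between the two settings is counted; the accuracy of the continuum model is a separate matter.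

The rule, applied to this pair, misses by 0.2 kcal/mol, within the 0.9 kcal/mol allowed; the ranking is the same both times: the acetyl member lies lower in the gas phase and in the conductor-like model of toluene.

How often such an estimate holds was counted on some computed cases of the class; for further cases it may hold less often.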